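Bonds to track in `CCC(=O)[C@H:9]1[C:3](=O)[O:6][C:5]1=C(C)C>>CCC(=O)[CH:9]=[C:3]=O.CC(C)=[C:5]=[O:6]`: C9-C5 and C3-O6 are the two that break, and C9-C3 and O6-C5 each rise to a double bond. As drawn, from left to right, this step is a [2+2] cycloreversion of a 4-alkylidene beta-lactone to two ketenes.

Start with the reactant, `CCC(=O)[C@H:9]1[C:3](=O)[O:6][C:5]1=C(C)C`. Its ring has four atoms, C9, C3, O6 and C5, linked in that order, with C5 bonded back to C9. All four ring bonds are on my list of changes. The two that break share no atom; they are opposite edges of the ring. The other two edges are the ones that gain double-bond character.

Now what sits on each ring atom. C3 is the lactone carbonyl carbon: it carries an exocyclic oxygen by a double bond and has single bonds to O6 and C9. O6 is the ring oxygen and carries nothing else. C5 has no hydrogen; its exocyclic double bond runs to a carbon bearing two methyl groups. C9 is the stereocentre, with one hydrogen and a propanoyl group, so a ketone carbonyl stands directly on C9, with an ethyl group on its other side.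

Cut C9-C5 and C3-O6 and the ring comes apart into two fragments of two ring atoms each: C9 with C3, and C5 with O6. The first fragment keeps the hydrogen and the propanoyl group on C9 and the exocyclic oxygen on C3. C9-C3 rises to a double bond, so C3 ends with two double bonds, one to C9 and one to its oxygen. That gives the ketene `CCC(=O)[CH:9]=[C:3]=O`, its ketone carbonyl still attached to C9. The second fragment keeps the double bond from C5 to the dimethyl-bearing carbon. O6-C5 rises to a double bond, so O6 becomes the terminal oxygen of dimethylketene, `CC(C)=[C:5]=[O:6]`. Worth remembering: O6 begins on C3 and ends on C5, while the oxygen that C3 carries away is the exocyclic one. No formal charge appears anywhere in the drawn structures.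

So, along the path from the reactant: how far have the two breaking bonds come at the saddle point?

Counted from the minimum at the reactant end of the path, the energies are electronic, at B3LYP-D3(BJ)/def2-SVP in the gas phase; how far a bond has come is measured by the share made of its change in Wiberg bond order from end to end of the path. The step has a barrier of 48.9 kcal/mol and a reaction energy of +19.0 kcal/mol. The saddle point has C9-C5 at 1.69 Å (bond order 0.67) and C3-O6 at 2.45 Å (bond order 0.08). There the two breaking bonds have come 62% of their way on the mean; in its class, 53 steps computed alike, the median is 57% and eight of ten lie between 54% and 62%: this step lies at the upper edge of that span, within a point of its end. These steps split at their median reaction energy, +24.5 kcal/mol: the less uphill half has its saddle points at a median of 60%, the other half at 56%: in this class the bonds have come further at the saddle points of the less uphill steps; this step is of the less uphill half. Beside two other classes computed alike, from the most downhill on, each with its median reaction energy and the median of how far the bonds have come at its saddle points: a [4+2] cycloaddition of an alpha-oxoketene with an alkyne to a 4H-pyran-4-one, 244 steps: -58.4 kcal/mol, 24%; a 1,4-shift of a hydrogen from the syn alkyl group of a carbonyl oxide to its end oxygen, 39 steps: -17.0 kcal/mol, 43%; this step's class, 53 steps: +24.5 kcal/mol, 57%. Over the steps of this step's class the bond in C9-C5's place is the further along at the saddle point in 0 of every 100, the one in C3-O6's place in 98; in 2 the two are level or no call can be made; in this step C3-O6 is the further along. Eight of ten or more of the steps of this step's class keep within 5 points of its median; allow for as much on a next step of the class.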